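Note to self: one saddle point, several barriers. Begin with the drawing, `C/[CH:4]=[CH:6]/[CH:2]=[CH2:1].FC(F)[CH:5]=[O:8]>>C[C@H:4]1[CH:6]=[CH:2][CH2:1][O:8][C@@H:5]1C(F)F`. C4 carries a methyl group and is double-bonded to C6. C1 is the methylene end of the diene. C5 is the aldehyde carbon, it carries the difluoromethyl group, and O8 is double-bonded to it. Two bonds form, C4-C5 and C1-O8, and they close a ring of six atoms with O8 in it. C6-C2 rises to a double bond. C4-C6 drops to a single bond, C2-C1 drops to a single bond, and C5-O8 drops to a single bond.

The step drawn here, read from left to right, is a hetero-Diels-Alder reaction of a diene with a heterodienophile.

What might one guess from the structures alone? The forecaster reasoned that the difluoromethyl group on C5 would make the carbonyl poorer in electrons. It reasoned that this would lower the empty orbital of the carbonyl and speed attack by the diene. The forecaster argued that the methyl group on C4 would raise the filled orbital of the diene, so the pairing should be favourable. The forecaster thought that a carbon-oxygen pi bond must be sacrificed, and that this would keep the barrier above those of strongly activated alkenes. The forecaster reasoned that the step would trade two pi bonds for two sigma bonds, one of them a strong carbon-oxygen single bond. It argued that the loss of a strong carbonyl pi bond would take back part of that gain.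

Now the energies. Convention for everything below: the level is ωB97M-V/def2-TZVP//B3LYP-D3(BJ)/def2-SVP in the gas phase, the energies are given in electronic energy and a barrier is counted from the separated molecules, unless something else is named. The path computed for this step runs through the exo saddle point, though the endo one is lower in energy. The calculation gives a barrier of 22.4 kcal/mol at ωB97M-V/def2-TZVP//B3LYP-D3(BJ)/def2-SVP in the gas phase, in electronic energy, above the separated molecules. The blind forecast of 22.0 kcal/mol for the barrier in electronic energy above the separated molecules at ωB97M-V/def2-TZVP//B3LYP-D3(BJ)/def2-SVP in the gas phase proved 0.4 kcal/mol too low, which counts as a hit.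

The count can also start from the complex of the partners, the minimum at the reactant end of the path. From that minimum, the same saddle point shows a barrier of 22.1 kcal/mol at ωB97M-V/def2-TZVP//B3LYP-D3(BJ)/def2-SVP in the gas phase, in electronic energy, above the complex of the two partners. For the distance between the two zeros, counted from the complex of the two partners the barrier in electronic energy at B3LYP-D3(BJ)/def2-SVP in the gas phase is 3.2 kcal/mol higher than counted from the separated molecules. Keep basis-set superposition in mind: with a double-zeta basis, partners that sit close use each other's basis functions, so the complex and the saddle point both come out a few kcal/mol too low relative to the separated molecules.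

Now keep the geometries and swap the level: with the saddle point and the minima on both sides kept as optimised at B3LYP-D3(BJ)/def2-SVP, the barrier in electronic energy above the separated molecules in the gas phase comes to 14.4 kcal/mol at B3LYP-D3(BJ)/def2-SVP, 19.7 kcal/mol at M06-2X/6-311+G(d,p), 18.8 kcal/mol at ωB97X-D/def2-SVP, 24.2 kcal/mol at ωB97X-D/def2-TZVP and 22.4 kcal/mol at ωB97M-V/def2-TZVP. Read as shifts, with B3LYP-D3(BJ)/def2-SVP as the reference, M06-2X/6-311+G(d,p)//B3LYP-D3(BJ)/def2-SVP gives a barrier, counted from the separated molecules, that is 5.3 kcal/mol higher, in electronic energy in the gas phase. Then, with B3LYP-D3(BJ)/def2-SVP as the reference, ωB97X-D/def2-SVP//B3LYP-D3(BJ)/def2-SVP gives a barrier, counted from the separated molecules, that is 4.4 kcal/mol higher, in electronic energy in the gas phase. Moving that functional to the other basis, with B3LYP-D3(BJ)/def2-SVP as the reference, ωB97X-D/def2-TZVP//B3LYP-D3(BJ)/def2-SVP gives a barrier, counted from the separated molecules, that is 9.8 kcal/mol higher, in electronic energy in the gas phase.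

Solvent comes last. Swapping the medium for a continuum, at B3LYP-D3(BJ)/def2-SVP, in electronic energy, a conductor-like polarizable continuum model of acetonitrile in place of the gas phase raises the barrier, counted from the separated molecules, by 1.1 kcal/mol. With the other model, at B3LYP-D3(BJ)/def2-SVP, in electronic energy, the SMD (solvation model based on density) continuum model of acetonitrile in place of the gas phase raises the barrier, counted from the separated molecules, by 1.2 kcal/mol. For the other solvent, at B3LYP-D3(BJ)/def2-SVP, in electronic energy, a conductor-like polarizable continuum model of toluene in place of the gas phase moves the barrier, counted from the separated molecules, by 0.6 kcal/mol: the two values count as about the same. Its second model adds this: at B3LYP-D3(BJ)/def2-SVP, in electronic energy, the SMD (solvation model based on density) continuum model of toluene in place of the gas phase moves the barrier, counted from the separated molecules, by 0.9 kcal/mol: the two values count as about the same.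

Where does the step lead? The step has a -27.8 kcal/mol reaction energy at B3LYP-D3(BJ)/def2-SVP in the gas phase, in electronic energy, between the minima at the two ends of the path. It also has a -30.8 kcal/mol reaction energy at ωB97M-V/def2-TZVP//B3LYP-D3(BJ)/def2-SVP in the gas phase, in electronic energy, between the minima at the two ends of the path. The two sides show a -31.8 kcal/mol reaction energy at ωB97M-V/def2-TZVP//B3LYP-D3(BJ)/def2-SVP in the gas phase, in electronic energy, between the separate, relaxed molecules of the two sides. The blind forecast of -23.0 kcal/mol for the reaction energy in electronic energy between the separate, relaxed molecules of the two sides at ωB97M-V/def2-TZVP//B3LYP-D3(BJ)/def2-SVP in the gas phase proved 8.8 kcal/mol too high.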